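The bonds to be made and broken stand in `C[C:1](C)=[N+:8](c1ccco1)[BH3-:6]>>C[CH:1](C)[N:8](c1ccco1)[BH2:6]`: H6-C1 forms and B6-H6 breaks. The hydrogen H6 leaves boron B6 and arrives on carbon C1, the carbon that carries two methyl groups. C1-N8 drops to a single bond, as drawn. Nitrogen N8 keeps its furan ring, and the formal charges on N8 and B6 in the reactant are gone in the product.

The step drawn here, read from left to right, is a hydride shift from boron to carbon in the Lewis adduct of a borane and an imine. The step starts from the Lewis adduct of the borane and the imine, and the B-N bond stays; the saddle point and the path are computed here for that adduct alone, in the gas phase.

A sceptic wants several things settled before accepting any one figure called the barrier. What lies between these two ends, and how high is it? High in which kind of energy? Counted from which zero? Where does the path end up? A figure with no kind of energy and no zero attached to it says nothing that can be checked.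

Start with a convention: the setting, unless another is named: electronic energy, ωB97M-V/def2-TZVP//B3LYP-D3(BJ)/def2-SVP, the gas phase, with a barrier measured from the reactant at its lowest located minimum. With that fixed, the calculation finds a barrier of 21.7 kcal/mol at ωB97M-V/def2-TZVP//B3LYP-D3(BJ)/def2-SVP in the gas phase, in electronic energy, above the reactant at its lowest located minimum.

That figure treats the nuclei as at rest. What is left once the zero-point vibration is counted? The molecule then faces a barrier of 20.5 kcal/mol at ωB97M-V/def2-TZVP//B3LYP-D3(BJ)/def2-SVP in the gas phase, in electronic energy with zero-point energy, above the reactant at its lowest located minimum. Enthalpy is the next term to ask about, and the calculation arrives at a barrier of 20.2 kcal/mol at ωB97M-V/def2-TZVP//B3LYP-D3(BJ)/def2-SVP in the gas phase, in enthalpy, above the reactant at its lowest located minimum.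

One kind of energy remains, the one tied to rates. Its activation value is the gap between the saddle point and the state it is counted from, thermal motion included, and that gap is what enters a rate expression. For this adduct the calculation has a barrier of 21.2 kcal/mol at ωB97M-V/def2-TZVP//B3LYP-D3(BJ)/def2-SVP in the gas phase, in free energy (harmonic, 1 atm), above the reactant at its lowest located minimum.

The harmonic treatment of the low modes is itself a choice. With the other treatment the step shows a barrier of 21.1 kcal/mol at ωB97M-V/def2-TZVP//B3LYP-D3(BJ)/def2-SVP in the gas phase, in free energy (low modes after Grimme, 1 atm), above the reactant at its lowest located minimum. Then comes the standard state, a change of convention. In the harmonic treatment the step now shows a barrier of 21.2 kcal/mol at ωB97M-V/def2-TZVP//B3LYP-D3(BJ)/def2-SVP in the gas phase, in free energy (harmonic, 1 M), above the reactant at its lowest located minimum. With the other treatment of the low modes the same question brings a barrier of 21.1 kcal/mol at ωB97M-V/def2-TZVP//B3LYP-D3(BJ)/def2-SVP in the gas phase, in free energy (low modes after Grimme, 1 M), above the reactant at its lowest located minimum.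

One question stays open: from where is all this counted? Every figure so far starts from the reactant at its lowest located minimum. The path itself has a minimum at its reactant end, a starting point of its own. Does the count change when it starts there? The calculation returns a barrier of 21.7 kcal/mol at ωB97M-V/def2-TZVP//B3LYP-D3(BJ)/def2-SVP in the gas phase, in electronic energy, above the minimum at the reactant end of the path.

Where does the step lead? The path closes with a -27.9 kcal/mol reaction energy at ωB97M-V/def2-TZVP//B3LYP-D3(BJ)/def2-SVP in the gas phase, in electronic energy, between the minima at the two ends of the path. The same path shows a -26.8 kcal/mol reaction energy at B3LYP-D3(BJ)/def2-SVP in the gas phase, in electronic energy, between the minima at the two ends of the path.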